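Question: when the ring of `O=C1C[C@H](c2ccncc2)O1` comes apart, which bonds change, in what order, and how high is the barrier?

The reactant end of the path is `O=[C:3]1[CH2:7][C@H:9](c2ccncc2)[O:2]1`. Its ring has four members, three carbons and one oxygen. Read around the ring from the carbonyl carbon: C3 carries a doubly bonded oxygen outside the ring and is bonded to O2 and to the methylene carbon C7. C7 is bonded to C9, and C9 is bonded to O2, which closes the ring. C9 also bears a hydrogen and a pyridine ring, attached at the carbon opposite the ring nitrogen.

The step as drawn is `O=[C:3]1[CH2:7][C@H:9](c2ccncc2)[O:2]1>>O=[C:3]=[O:2].c1cc([CH:9]=[CH2:7])ccn1`. The step drawn here, read from left to right, is a loss of carbon dioxide from a beta-lactone ([2+2] cycloreversion to an alkene).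

Reading the two sides against each other, two bonds break, C7-C3 and C9-O2. C7-C3 joins the methylene carbon to the carbonyl carbon. C9-O2 joins the ring oxygen to the carbon that bears the pyridine ring. These two bonds lie on opposite edges of the ring, so both must break for the ring to fall into two fragments. The atoms C3 and O2 leave with the carbonyl oxygen as `O=[C:3]=[O:2]`, where O2-C3 rises to a double bond. The atoms C7 and C9 remain with the pyridine ring as the vinyl group of `[CH2:7]=[CH:9]c1ccncc1`, where C7-C9 rises to a double bond.

For the path, what follows is electronic energy at B3LYP-D3(BJ)/def2-SVP in the gas phase wherever nothing else is named, with each barrier counted from the minimum at the reactant end of the path. Bond orders are Wiberg bond orders in the IAO basis and charges are IAO charges.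

The bonds to read are C7-C3 and C9-O2: at 5% of the stretch of the path in which the bonds change the electronic energy at B3LYP-D3(BJ)/def2-SVP in the gas phase is 9.5 kcal/mol above the minimum at the reactant end of the path, with C7-C3 at 1.52 Å (bond order 0.94), C9-O2 at 1.67 Å (0.79).

Do C7-C3 and C9-O2 change together, or one after the other? Along the path C9-O2 changes before C7-C3. C9-O2 is half changed at 40% of the stretch of the path in which the bonds change, and C7-C3 is half changed at 63% of that stretch. The path has a single stage.

Where on this stretch does the transition state lie? The transition state comes at 56% of the stretch of the path in which the bonds change. Judged by how far the bond changes have come at the transition state, 58% on average (under 40% early, over 60% late), the transition state is central; the per cent of the stretch says where it lies on the way, which is another measure. At the transition state, C9-O2 is further along than C7-C3.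

How high is the barrier at that point? The calculation gives a barrier of 35.2 kcal/mol in electronic energy above the minimum at the reactant end of the path at B3LYP-D3(BJ)/def2-SVP in the gas phase. Beside it stands a barrier of 42.0 kcal/mol in electronic energy above the minimum at the reactant end of the path at ωB97M-V/def2-TZVP//B3LYP-D3(BJ)/def2-SVP in the gas phase.

Beyond the transition state, the bonds to read are again C7-C3 and C9-O2: at 76% of the stretch of the path in which the bonds change the electronic energy at B3LYP-D3(BJ)/def2-SVP in the gas phase is 25.2 kcal/mol above the minimum at the reactant end of the path, with C7-C3 at 1.96 Å (bond order 0.27), C9-O2 at 2.31 Å (0.04).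

The point at 76% of that stretch is not the path's end: its energy stands 41.5 kcal/mol above the minimum at the product end of the path. For the whole step the calculation finds a reaction energy in electronic energy between the minima at the two ends of the path at B3LYP-D3(BJ)/def2-SVP in the gas phase that comes to -16.3 kcal/mol.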